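The bonds to be made and broken can be read from `C[N:4]([SiH3:2])[C:5](c1cc(F)cc(F)c1)=[O:7]>>C/[N:4]=[C:5](\c1cc(F)cc(F)c1)[O:7][SiH3:2]`: Si2-O7 forms and Si2-N4 breaks. As drawn, from left to right, this step is a 1,3-shift of a silyl group from nitrogen to oxygen.

What is the molecule on the left? `C[N:4]([SiH3:2])[C:5](=[O:7])c1cc(F)cc(F)c1` is an amide. C5 is its carbonyl carbon, with a double bond to O7 and a single bond to N4. N4 carries two other groups, a methyl group and the silyl group, whose silicon is Si2.

What stands on the right? `C/[N:4]=[C:5](/[O:7][SiH3:2])c1cc(F)cc(F)c1` is a silyl imidate, an isomer of the reactant built from the same atoms. N4 has a double bond to C5 and still carries its methyl group. O7 has a single bond to C5 and a single bond to Si2.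

What happens to the bonds of the chain between the two ends of the silyl shift? N4-C5 rises to a double bond. C5-O7 drops to a single bond. The chain of N4, C5 and O7 has its double bond at the O7 end on the left and at the N4 end on the right, and Si2 stands on the opposite end each time. One bond forms, one bond breaks, and two bonds change their order in the same step.

Which groups sit on the reacting atoms? Si2 bears three hydrogen atoms on both sides of the reaction. N4 bears the methyl group on both sides. C5 bears an aryl group, a six-membered benzene ring with two fluorine atoms. Both fluorine atoms stand meta to the ring carbon joined to C5, and both lie outside the set of reacting atoms. O7 bears no substituent in the reactant, where C5 is its one neighbour.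

How does each atom's count of neighbours compare across the arrow? N4 goes from three neighbours to two, O7 goes from one to two, and C5 has three on each side. Si2 has four neighbours on each side, with O7 taking the place of N4.

Counted from the minimum at the reactant end of the path, the energies are electronic, at B3LYP-D3(BJ)/def2-SVP in the gas phase; how far a bond has come is measured by the share made of its change in Wiberg bond order from end to end of the path. The step has a barrier of 12.2 kcal/mol and a reaction energy of +4.6 kcal/mol. The saddle point in numbers: Si2-O7 1.92 Å (bond order 0.46) and Si2-N4 2.02 Å (bond order 0.47).

53%: so far, on the mean, the two forming and breaking bonds have come at the saddle point; over 120 steps of the class, computed alike, the median is 51%, and the middle eight tenths run from 48% to 55%: this step lies inside that span. Cut in two at their median reaction energy, +4.6 kcal/mol, these steps part so: the less uphill half has its saddle points at a median of 49%, the other half at 52%: 3 points apart, the less uphill half the less far along, but step by step the tie is weak (a correlation of +0.49 between reaction energy and progress; under +0.50): in this class the two halves do not part clearly; this step is of the less uphill half. Beside two other classes computed alike, from the most downhill on, each with its median reaction energy and the median of how far the bonds have come at its saddle points: 66 steps of the kind a 1,3-dipolar cycloaddition of a nitrile oxide to a nitrile: -52.6 kcal/mol, 21%; 61 steps of the kind a concerted [3,3] rearrangement of an O-allylic thiono compound to the S-allylic thiolo compound: -10.7 kcal/mol, 43%; this step's own class, 120 steps: +4.6 kcal/mol, 51%. Eight of ten or more of the steps of this step's class keep within 4 points of its median; allow for as much on a next step of the class.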